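Both reactions share one partner, `C/N=C/CC(F)F`, and one set of bond changes. The difluoromethyl member is drawn as `FC(F)[C:6]#[N+:1][S-:2].C/[N:4]=[CH:8]/CC(F)F>>C[N:4]1[C:6](C(F)F)=[N:1][S:2][C@@H:8]1CC(F)F`. Two bonds form, C6-N4 and S2-C8, and N4-C8 drops to a single bond. C6-N1, drawn triple in the starting molecule, is drawn double in the product, and the positive formal charge on N1 and the negative one on S2 are gone from it. The chain on C8 is identical in both members. The product `CN1C(C(F)F)=NS[C@@H]1CC(F)F` contains a five-membered ring, as does its counterpart `CN1C=NS[C@H]1CC(F)F`.

The one change lies in the group on C6: the partner `FC(F)[C:6]#[N+:1][S-:2]` carries difluoromethyl there, and the partner `[CH:6]#[N+:1][S-:2]` carries hydrogen. C6 is itself a reacting atom, one of the two ends of the new bond C6-N4. The group is thus attached directly to an atom that gains a bond, whereas the ends of the other new bond, S2 and C8, do not bear it.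

Three questions are open. What does this substitution do to the barrier? What happens at C6-N4, the bond formed at the changed atom? And does the change reach S2-C8 at all?

The discussion needs a convention for its energies: energies are given in electronic energy at ωB97M-V/def2-TZVP//B3LYP-D3(BJ)/def2-SVP in the gas phase and a barrier is counted from the separated molecules, unless something else is named. For this pair, from the hydrogen member to the difluoromethyl member the barrier in electronic energy above the separated molecules at ωB97M-V/def2-TZVP//B3LYP-D3(BJ)/def2-SVP in the gas phase goes down by 2.9 kcal/mol, from 3.3 kcal/mol to 0.4 kcal/mol.

The transition states come next, and charges are IAO charges and bond orders are Wiberg bond orders in the IAO basis, at B3LYP-D3(BJ)/def2-SVP. The transition state is early in both members. The change stands on C6. The bond to look at now is C6-N4. In the optimised structures, C6-N4 at the transition state of the hydrogen member, 2.11 Å, is longer than that bond at the transition state of the difluoromethyl member, 2.07 Å. How do the other new bond and the atoms of the shared partner compare? The two members are about the same in the S2-C8 distance, the charge on N4 and the charge on C8, all at the transition state.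

The charge on the changed atom itself is a separate question, and here the charge on C6 at the transition state of the hydrogen member, -0.01 e, is more negative than that at the transition state of the difluoromethyl member, 0.10 e. Sulfur belongs to the same partner as C6: the charge on S2 at the transition state of the hydrogen member, -0.08 e, is more negative than that at the transition state of the difluoromethyl member, -0.05 e.

Where does each step end, once the ring has closed? The reaction energy in electronic energy between the separate, relaxed molecules of the two sides at ωB97M-V/def2-TZVP//B3LYP-D3(BJ)/def2-SVP in the gas phase for the difluoromethyl member, -56.1 kcal/mol, is lower than that for the hydrogen member, -50.6 kcal/mol. A closing comparison takes up the barriers again: the barrier in electronic energy above the separated molecules at B3LYP-D3(BJ)/def2-SVP in the gas phase for the difluoromethyl member, -4.0 kcal/mol, is lower than that for the hydrogen member, -0.1 kcal/mol.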